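The bonds to be made and broken are read from the labelled atoms of `c1ccc(/[CH:7]=[CH:3]/[CH:5]=[CH:1]\[CH:9]=[CH2:6])cc1>>c1ccc([C@@H:7]2[CH2:6][CH:9]=[CH:1][CH:5]=[CH:3]2)cc1`: C6-C7 forms, C9-C1 and C5-C3 each rise to a double bond, and C6-C9, C1-C5 and C3-C7 each drop to a single bond. The step drawn here, read from left to right, is a 6 pi electrocyclic ring closure. The reactant is an open chain of six carbons, running C7, C3, C5, C1, C9, C6, with a phenyl group at the C7 end. Its three double bonds, as drawn, are C3-C7, C1-C5 and C6-C9, and they alternate with the single bonds C5-C3 and C9-C1. The central double bond C1-C5 is drawn cis, with C3 and C9 on the same side. The double bond C3-C7 is drawn trans, with the phenyl group and C5 on opposite sides. At the two reacting atoms the substitution differs: C6 is a methylene end bearing two hydrogens, whereas C7 bears one hydrogen and the phenyl group. C1, C3, C5 and C9 each bear one hydrogen and no substituent. No connection between atoms is lost in the drawn change, every hydrogen stays on its carbon, and the phenyl ring takes no part in the list of changing bonds. The product is a cyclohexadiene, a six-membered carbon ring closed by the new bond C6-C7, with double bonds at C9-C1 and C5-C3. In that ring C6 is a methylene carbon, and C7 is a saturated carbon bearing hydrogen and the phenyl group, a stereocentre drawn in one configuration. Electronic energies in the gas phase, barriers from the reactant at its lowest located minimum; both levels on geometries from B3LYP-D3(BJ)/def2-SVP. From B3LYP-D3(BJ)/def2-SVP to B3LYP-D3(BJ)/def2-TZVP this step's barrier goes from 28.2 kcal/mol to 28.7 kcal/mol: by +0.5 kcal/mol. Eight of ten of the 171 steps of its class computed alike show a move between +0.1 kcal/mol and +1.0 kcal/mol, with a median of +0.6 kcal/mol: this step lies inside that span. A next step of this class computed alike: its barrier at B3LYP-D3(BJ)/def2-SVP plus the class's median, give or take 0.5 kcal/mol, is what to expect at B3LYP-D3(BJ)/def2-TZVP: it held in eight of ten or more of these steps. On this step itself 28.2 kcal/mol with the median added gives 28.8 kcal/mol, 0.1 kcal/mol from the 28.7 kcal/mol at B3LYP-D3(BJ)/def2-TZVP: within that allowance.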